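`C[N:8]([C:1](=O)[OH:6])[C:5](N)=O`

The bonds of this step change in a ring of four atoms at the saddle point, C1, N8, C5 and O6, and the reaction as drawn is `C[N:8]([C:1](=O)[OH:6])[C:5](N)=O>>C[N:8]=[C:1]=O.N[C:5](=O)[OH:6]`. A class here gathers steps in which the same bonds change; in this step a carbon-oxygen bond forms, a carbon-nitrogen bond breaks, a carbon-oxygen bond breaks and a carbon-nitrogen single bond becomes a double bond; its fellow members are steps that start from one molecule, from two public data sets, recomputed here. Membership goes by the changing bonds and by which of them share an atom, not by what else the molecule bears; the largest member has 10 non-hydrogen atoms. The reactant is one open-chain molecule built round N8, a nitrogen that bears three carbon substituents: a methyl group, C1 and C5. C1 is the carbon of a carboxylic acid group, with a carbonyl oxygen and the hydroxyl oxygen O6. C5 is the carbon of a primary amide group, with a carbonyl oxygen and an amino group. Along the drawn chain, O6 stands two bonds from N8 and three bonds from C5. C5-O6 forms, a new carbon-oxygen bond between atoms that are not joined in the reactant. N8-C5 breaks and C1-O6 breaks, and these two breaks divide the one molecule into two. N8-C1 rises to a double bond. The products are methyl isocyanate and carbamic acid. In methyl isocyanate, N8 now bears the methyl group and a double bond to C1, and C1 bears two double bonds, one to N8 and one to its carbonyl oxygen. In carbamic acid, C5 now bears the hydroxyl group of O6 in place of N8. The two barriers told here count from the minimum at the reactant end of the path; in this class one molecule passes through the saddle point; all at B3LYP-D3(BJ)/def2-SVP in the gas phase, the geometries and harmonic frequencies too. No vibration is ever at rest; what all of them keep at absolute zero is the zero-point energy, and its change enters the barrier. This step's barrier: 65.2 kcal/mol in electronic energy, 62.1 kcal/mol with zero-point energy; the correction is -3.1 kcal/mol. Over 134 counted steps of the class: a median correction of -3.2 kcal/mol, -4.0 kcal/mol to -2.3 kcal/mol for four in five; this step's correction lies inside that range. A margin of 0.9 kcal/mol around the electronic barrier less 3.2 kcal/mol took in at least four in five of these steps: keep it for a further step. Here: 65.2 kcal/mol less 3.2 kcal/mol leaves 62.0 kcal/mol, against 62.1 kcal/mol computed: 0.1 kcal/mol apart, inside the margin.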